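In `COCc1ccc([C:9]#[N+:2][S-:1])cc1.[CH:8]#[CH:6]>>COCc1ccc(-[c:9]2[n:2][s:1][cH:6][cH:8]2)cc1`, the bonds to be made are C9-C8 and S1-C6, and none has to be broken. As drawn, from left to right, this step is a 1,3-dipolar cycloaddition of a nitrile sulfide to an alkyne. The first reactant, `COCc1ccc([C:9]#[N+:2][S-:1])cc1`, holds a chain of three atoms, C9, N2 and S1, with a triple bond between C9 and N2, a formal positive charge on N2 and a formal negative charge on S1. C9 carries a benzene ring, which bears a methoxymethyl group at the para position; S1 has N2 as its one neighbour. The second reactant, `[CH:8]#[CH:6]`, is acetylene, with a triple bond between C8 and C6 and one hydrogen on each of these carbons. The product, `COCc1ccc(-[c:9]2[cH:8][cH:6][s:1][n:2]2)cc1`, is drawn with a five-membered ring that holds one sulfur, one nitrogen and three carbons. C9-N2 and C8-C6, each triple in its reactant, are drawn as bonds of that ring. N2 and S1 carry no formal charge in the product. The zero of every barrier is the separated molecules; every structure stays as optimised in the gas phase; a solvent model changes the energy alone; the barriers told here are electronic energies, all at B3LYP-D3(BJ)/def2-SVP. For this step a barrier of 6.6 kcal/mol in the gas phase stands beside one of 9.1 kcal/mol in a conductor-like polarizable continuum model of acetonitrile, a shift of +2.5 kcal/mol with the change of medium. Among the steps counted for the class, 413 in all, the same change of medium shifts the barrier by +2.5 kcal/mol in the median, and by +1.9 kcal/mol to +3.8 kcal/mol in eight of ten; this step, itself counted, lies within that span. When a further step of the class is taken up, add 2.5 kcal/mol to its barrier in the gas phase to estimate the one in the conductor-like model of acetonitrile; the margin that goes with the estimate is 1.3 kcal/mol, the span's greatest distance from the median; the margin takes up the spread of the shift: how near a continuum model comes to a real solvent is another matter; the margin of this class is larger than half of its median shift (1.3 kcal/mol against 2.5 kcal/mol): in eight of ten counted steps the barrier shifts the same way, by +1.9 kcal/mol at one end and +3.8 kcal/mol at the other. For the step at hand, 6.6 kcal/mol plus 2.5 kcal/mol gives 9.1 kcal/mol, the very value computed in the conductor-like model of acetonitrile, to the tenth; with nothing added the gap would be 2.5 kcal/mol.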